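`O=C/[C:2](=[N:5]/[H])[O:8][CH:1]=O`

Three bonds have to break and one has to form in this fragmentation: C1-H1, C2-O8 and N5-H5 break, and H5-H1 forms. The reactant `O=C/[C:2](=[N:5]/[H])[O:8][CH:1]=O` carries an imine hydrogen, H5, on N5, and a formyl hydrogen, H1, on C1; the two ends are linked through C2 and the ester oxygen O8. Written out, the step is `O=C/[C:2](=[N:5]/[H])[O:8][CH:1]=O>>[H][H].O=C[C:2]#[N:5].O=[C:1]=[O:8]`. Three fragments leave it: dihydrogen `[H][H]`, the nitrile `[N:5]#[C:2]C=O` and carbon dioxide `O=[C:1]=[O:8]`. As drawn, N5-C2 rises to a triple bond and O8-C1 rises to a double bond. At the saddle point the reacting atoms H5, N5, C2, O8, C1 and H1 form a ring of six atoms.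

The geometries of the saddle point and of the minima on both sides were optimised at B3LYP-D3(BJ)/def2-SVP in the gas phase; the other two levels discussed here are single points on those structures. What remains open is quantitative. How high is the barrier for a step that reorganises this many bonds? How does the energy of the three fragments stand against that of the reactant? And how far does each answer depend on the level chosen?

A convention comes before the energies: unless something else is named, an energy here is an electronic energy at B3LYP-D3(BJ)/def2-SVP in the gas phase, and a barrier is counted from the minimum at the reactant end of the path. For the geometry's own level the calculation finds a 52.1 kcal/mol barrier in electronic energy above the minimum at the reactant end of the path at B3LYP-D3(BJ)/def2-SVP in the gas phase. The accompanying balance of the step is a reaction energy of 4.4 kcal/mol in electronic energy between the minima at the two ends of the path at B3LYP-D3(BJ)/def2-SVP in the gas phase.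

The next level to consider yields a 59.3 kcal/mol barrier in electronic energy above the minimum at the reactant end of the path at M06-2X/def2-TZVP//B3LYP-D3(BJ)/def2-SVP in the gas phase. Set against the starting level, going from B3LYP-D3(BJ)/def2-SVP to M06-2X/def2-TZVP//B3LYP-D3(BJ)/def2-SVP, in electronic energy in the gas phase, raises the barrier, counted from the minimum at the reactant end of the path, by 7.2 kcal/mol. Between the ends of the path this treatment has a reaction energy of 2.5 kcal/mol in electronic energy between the minima at the two ends of the path at M06-2X/def2-TZVP//B3LYP-D3(BJ)/def2-SVP in the gas phase.

The third level returns a 57.8 kcal/mol barrier in electronic energy above the minimum at the reactant end of the path at ωB97M-V/def2-TZVP//B3LYP-D3(BJ)/def2-SVP in the gas phase. Here, going from B3LYP-D3(BJ)/def2-SVP to ωB97M-V/def2-TZVP//B3LYP-D3(BJ)/def2-SVP, in electronic energy in the gas phase, raises the barrier, counted from the minimum at the reactant end of the path, by 5.7 kcal/mol. For the fragmentation as a whole it comes with a reaction energy of 2.0 kcal/mol in electronic energy between the minima at the two ends of the path at ωB97M-V/def2-TZVP//B3LYP-D3(BJ)/def2-SVP in the gas phase.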